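Start with the groups in the drawing: `CC/[N:3]=[N+:8](\C)[N-:6]C(C)=O.C[CH:7]=[CH2:2]>>CC[N:3]1[N:8](C)[N:6](C(C)=O)[C@@H:7](C)[CH2:2]1`. N3 carries an ethyl group. N8, in the middle, carries a methyl group and the positive charge. N6 carries an acetyl group and the negative charge. On the alkene, C7 carries a methyl group and C2 is a bare methylene end. N3-C2 forms and N6-C7 forms, so a five-membered ring closes. N3-N8 drops to a single bond, and so does C2-C7. As drawn, from left to right, this step is a 1,3-dipolar cycloaddition of an azimine to an alkene. The transition state on this path is exo, and its reacting atoms form a ring of five atoms.

From the structures one would expect the acetyl group to make the dipole a poorer donor. The forecaster expected propene to be a weak donor too, so that neither direction of electron flow would be strongly favoured. The forecaster reasoned that substituents on every atom of the new ring except C2 would add a further cost. The forecaster expected the two new carbon-nitrogen bonds to repay the two lost pi bonds with energy to spare. The forecaster reasoned that the adjacent nitrogen-nitrogen single bonds of the product would be weak, and that the substituted ring would take back part of the gain. The forecaster concluded that the step should run clearly downhill and should release less than carbon-rich dipoles would.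

Now the climb itself. Barriers are counted from the separated molecules; unless something else is named they are given in electronic energy, in the gas phase, at ωB97M-V/def2-TZVP//B3LYP-D3(BJ)/def2-SVP. The calculation finds a barrier in electronic energy above the separated molecules at ωB97M-V/def2-TZVP//B3LYP-D3(BJ)/def2-SVP in the gas phase that comes to 13.6 kcal/mol. Concerning that height, the blind forecast of 19.0 kcal/mol for the barrier in electronic energy above the separated molecules at ωB97M-V/def2-TZVP//B3LYP-D3(BJ)/def2-SVP in the gas phase was 5.4 kcal/mol too high.

This is one saddle point, and other kinds of energy put another number on it. Adding vibrations at their zero point brings a barrier in electronic energy with zero-point energy above the separated molecules at ωB97M-V/def2-TZVP//B3LYP-D3(BJ)/def2-SVP in the gas phase that comes to 15.4 kcal/mol. Enthalpy comes in with a barrier in enthalpy above the separated molecules at ωB97M-V/def2-TZVP//B3LYP-D3(BJ)/def2-SVP in the gas phase that comes to 14.5 kcal/mol. Free energy then gives a barrier in free energy (harmonic, 1 atm) above the separated molecules at ωB97M-V/def2-TZVP//B3LYP-D3(BJ)/def2-SVP in the gas phase that comes to 28.7 kcal/mol. A different handling of the low modes gives a barrier in free energy (low modes after Grimme, 1 atm) above the separated molecules at ωB97M-V/def2-TZVP//B3LYP-D3(BJ)/def2-SVP in the gas phase that comes to 28.8 kcal/mol. For dissolved molecules the standard state of a free energy is unit molar concentration of every species, where a gas is referred to unit pressure. On that footing the harmonic treatment has a barrier in free energy (harmonic, 1 M) above the separated molecules at ωB97M-V/def2-TZVP//B3LYP-D3(BJ)/def2-SVP in the gas phase that comes to 26.8 kcal/mol. The low-mode treatment has a barrier in free energy (low modes after Grimme, 1 M) above the separated molecules at ωB97M-V/def2-TZVP//B3LYP-D3(BJ)/def2-SVP in the gas phase that comes to 26.9 kcal/mol.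

Now the method changes while the structures stay put. On the geometries optimised at B3LYP-D3(BJ)/def2-SVP, the saddle point's and those of the minima on both sides, the barrier in electronic energy above the separated molecules in the gas phase comes to 6.8 kcal/mol at B3LYP-D3(BJ)/def2-SVP, 6.3 kcal/mol at B3LYP-D3(BJ)/6-31G(d), 12.4 kcal/mol at B3LYP-D3(BJ)/def2-TZVP, 14.9 kcal/mol at ωB97X-D/def2-TZVP and 13.6 kcal/mol at ωB97M-V/def2-TZVP. Set against the geometry's own level, in electronic energy in the gas phase, the change from B3LYP-D3(BJ)/def2-SVP to B3LYP-D3(BJ)/6-31G(d)//B3LYP-D3(BJ)/def2-SVP moves the barrier, counted from the separated molecules, by 0.5 kcal/mol, which counts as about the same. In the same way, in electronic energy in the gas phase, the change from B3LYP-D3(BJ)/def2-SVP to B3LYP-D3(BJ)/def2-TZVP//B3LYP-D3(BJ)/def2-SVP raises the barrier, counted from the separated molecules, by 5.6 kcal/mol. Likewise, in electronic energy in the gas phase, the change from B3LYP-D3(BJ)/def2-SVP to ωB97X-D/def2-TZVP//B3LYP-D3(BJ)/def2-SVP raises the barrier, counted from the separated molecules, by 8.1 kcal/mol.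

That leaves where the step leads. The path ends with a reaction energy in electronic energy between the minima at the two ends of the path at ωB97M-V/def2-TZVP//B3LYP-D3(BJ)/def2-SVP in the gas phase that comes to -38.1 kcal/mol. The geometry's own level has a reaction energy in electronic energy between the minima at the two ends of the path at B3LYP-D3(BJ)/def2-SVP in the gas phase that comes to -34.2 kcal/mol. The step also carries a reaction energy in electronic energy between the separate, relaxed molecules of the two sides at ωB97M-V/def2-TZVP//B3LYP-D3(BJ)/def2-SVP in the gas phase that comes to -51.7 kcal/mol. The blind forecast of -27.0 kcal/mol for the reaction energy in electronic energy between the separate, relaxed molecules of the two sides at ωB97M-V/def2-TZVP//B3LYP-D3(BJ)/def2-SVP in the gas phase was 24.7 kcal/mol too high.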